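Look at the reactant with me, `C[C:8](=O)[C:1](C)(O)[NH:7][NH2:6]`, and read off what sits where. C1 is a carbon with four different neighbours: a methyl group, a hydroxyl group, the nitrogen N7 and the carbonyl carbon C8. C8 carries its oxygen and a methyl group of its own. N7 is bonded to the terminal amino nitrogen N6, so you have a hydrazino group hanging on C1. Now look at the products, `C[C:8](=O)[NH2:6]` and `[H]/[N:7]=[C:1](\C)O`. What has to happen? C8-N6 forms. C1-C8 breaks, and N7-N6 breaks. C1-N7 rises to a double bond. The reacting atoms C8, C1, N7 and N6 make a ring of four atoms at the transition state.

Before any number, here is how somebody who saw only these drawings thought about it. The forecaster reasoned that N6 would attack the carbonyl carbon through that small ring. It reasoned that the carbon-carbon bond should weaken once the new bond is there, and that the nitrogen-nitrogen bond would go only at the end. On the height, the forecaster argued that the four-membered ring and the lack of any help in the gas phase should make the step costly, and it guessed a value on these grounds. The forecaster pictured the transition state as a tetrahedral adduct, so it expected a central position. It also expected two stages, an addition on the way up and a fragmentation on the way down.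

Now we walk the path. Two conventions first: what follows is electronic energy at B3LYP-D3(BJ)/def2-SVP in the gas phase wherever nothing else is named, with each barrier counted from the minimum at the reactant end of the path. And by bond order is meant the Wiberg bond order in the IAO basis.

Where do the three bonds stand at the start of the stretch? Keep your eye on the distance between N6 and the carbonyl carbon: 1% into the stretch of the path in which the bonds change, the electronic energy at B3LYP-D3(BJ)/def2-SVP in the gas phase stands at 11.9 kcal/mol above the minimum at the reactant end of the path; C8-N6 is 2.10 Å long (bond order 0.19), C1-C8 is 1.58 Å long (0.88), N7-N6 is 1.46 Å long (1.00).

How high is the top? At the summit the calculation finds a 54.6 kcal/mol barrier in electronic energy above the minimum at the reactant end of the path at B3LYP-D3(BJ)/def2-SVP in the gas phase. A single-point energy on the same geometry yields a 60.6 kcal/mol barrier in electronic energy above the minimum at the reactant end of the path at ωB97M-V/def2-TZVP//B3LYP-D3(BJ)/def2-SVP in the gas phase. On the height, then: the blind forecast of 35.0 kcal/mol for the barrier in electronic energy above the minimum at the reactant end of the path at B3LYP-D3(BJ)/def2-SVP in the gas phase came out 19.6 kcal/mol too low.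

Where on the path does that summit lie? The blind forecast that the transition state would be central holds: judged by how far the bond changes have come, the transition state is central.

Next question: do the bonds go one by one? For the new bond and the carbon-carbon bond there is an answer, namely that along the path C8-N6 changes before C1-C8. For the new bond against the nitrogen-nitrogen bond, the blind forecast that C8-N6 would change before N7-N6 along the path stays open: the calculation does not settle it. As to the number of stages, the forecast that the path would run in two stages does not hold: along the path the bonds change in one stage.

Finally, go to the product end and look at the two fragments, the amide on one side and the imidic acid on the other: 100% into the stretch of the path in which the bonds change, the electronic energy at B3LYP-D3(BJ)/def2-SVP in the gas phase stands at 8.7 kcal/mol below the minimum at the reactant end of the path; C8-N6 is 1.40 Å long (bond order 1.14), C1-C8 is 2.57 Å long (0.01), N7-N6 is 2.47 Å long (0.01).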